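Read the reactant `[CH2:1]=[CH:2][CH2:5][O:3][C:6](=[CH2:9])CO` from its oxygen, as a substrate check before planning a step. O3 is the link between two carbon pieces. On one side it is bonded to C6, which carries a methylene end, C9, through a double bond, and also a hydroxymethyl group. That hydroxymethyl group is the one substituent on the reacting atoms, and its hydroxyl stands one carbon away from C6. On the other side O3 is bonded to C5, a methylene carbon, which leads to C2 and then to C1, the terminal methylene of a second double bond. C5, C2, C1 and C9 carry hydrogen and nothing else. With the labels in place, the reactant reads `OC[C:6]([O:3][CH2:5][CH:2]=[CH2:1])=[CH2:9]`.

In this step the two methylene ends are joined: C9-C1 forms and O3-C5 breaks. Around them the double bonds shift. C6-O3 rises to a double bond, and C9-C6 drops to a single bond. C5-C2 rises to a double bond, and C2-C1 drops to a single bond. The atoms C9, C6, O3, C5, C2 and C1 make up a ring of six atoms at the transition state, and that ring has a boat shape.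

The product is `C=CCCC(=O)CO`, labelled `OC[C:6](=[O:3])[CH2:9][CH2:1][CH:2]=[CH2:5]`, a ketone with an open chain. O3 is now the carbonyl oxygen on C6. The hydroxymethyl group remains on C6, on one side of the carbonyl, and C9 is on the other side as a methylene carbon bonded to C1. C1 is a methylene carbon in the chain too, and it leads to C2. The chain ends in a terminal double bond between C2 and C5, with C5 as the new methylene end. The three-carbon piece has left oxygen and hangs on carbon, attached through its other end.

45 reactions that we have computed ourselves make up a card of this reaction's class: each, as drawn, a Claisen-type [3,3]-sigmatropic rearrangement of an allyl vinyl or allyl aryl ether, sulfide or amine, each with a path that joins its two ends; all of them are computed here along the path that passes through a boat-shaped saddle point, and start from an allyl vinyl ether with at most one group, at position 2. The level is ωB97M-V/def2-TZVP//B3LYP-D3(BJ)/def2-SVP in the gas phase, the energies are electronic, and a barrier counts from the minimum at the reactant end of the path. Eight of ten barriers of the card lie between 26.7 kcal/mol and 35.8 kcal/mol; the median is 33.2 kcal/mol. Tried on its own members, each left out in turn, the median of the others misses the calculated barrier by 2.0 kcal/mol on the mean; 62% of these estimates lie within two kcal/mol. Left out in its turn, this reaction is given 33.1 kcal/mol. Calculated, the barrier is 33.9 kcal/mol. This barrier lies inside the span in which eight of ten of the card's barriers lie. The estimate missed by 0.8 kcal/mol, too low; that is smaller than the card's mean error of 2.0 kcal/mol. At the saddle point, for C9-C1 eight of ten of the card's reactions have 2.39 Å to 2.53 Å, the card estimates 2.40 Å, and the calculation gives 2.47 Å; for O3-C5 eight of ten of the card's reactions have 1.92 Å to 1.97 Å, the card estimates 1.94 Å, and the calculation gives 1.96 Å. By how far its bonds have changed, this is a central transition state.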